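Look at what sits on the reacting atoms in `C[C:9](=O)[CH2:7]/[CH:2]=[N:3]/O>>C[C:9](=O)[N:3](O)[CH:2]=[CH2:7]`. C9 is a carbonyl carbon that carries a methyl group, and it is bonded to the methylene carbon C7. C7 is bonded to C2, C2 bears one hydrogen and a double bond to N3, and N3 carries a hydroxyl group. On the product side the acetyl group stands on N3, the hydroxyl group is still there, and C2 and C7 make up a vinyl group on the same nitrogen. So C9-N3 forms, C7-C9 breaks, C7-C2 rises to a double bond and C2-N3 drops to a single bond.

What has to be known about the path between these two structures? At the saddle point C9, C7, C2 and N3 form a ring of four atoms. The saddle point and the minima on both sides were optimised at B3LYP-D3(BJ)/def2-SVP, and each other level in this account is a single point on those structures. Three questions stay open. How high is this saddle point? Is the step uphill or downhill from end to end? And how much of either answer depends on the level chosen?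

The level is B3LYP-D3(BJ)/def2-SVP in the gas phase and the energies are given in electronic energy, unless something else is named; a barrier is counted from the minimum at the reactant end of the path. The climb to the saddle point comes to a 57.7 kcal/mol barrier in electronic energy above the minimum at the reactant end of the path at B3LYP-D3(BJ)/def2-SVP in the gas phase. Between the two ends the calculation finds a -0.5 kcal/mol reaction energy in electronic energy between the minima at the two ends of the path at B3LYP-D3(BJ)/def2-SVP in the gas phase.

A sceptic now asks how firm these two numbers are. Take B3LYP/def2-SVP next, with its basis set unchanged. The saddle point now carries a 58.6 kcal/mol barrier in electronic energy above the minimum at the reactant end of the path at B3LYP/def2-SVP//B3LYP-D3(BJ)/def2-SVP in the gas phase. For the two ends there is a -0.3 kcal/mol reaction energy in electronic energy between the minima at the two ends of the path at B3LYP/def2-SVP//B3LYP-D3(BJ)/def2-SVP in the gas phase. How large is the shift? In electronic energy in the gas phase, the change from B3LYP-D3(BJ)/def2-SVP to B3LYP/def2-SVP//B3LYP-D3(BJ)/def2-SVP moves the barrier, counted from the minimum at the reactant end of the path, by 0.8 kcal/mol, which counts as about the same.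

Two levels remain, each with another functional and another basis set. What does M06-2X/def2-TZVP make of the saddle point? It returns a 61.4 kcal/mol barrier in electronic energy above the minimum at the reactant end of the path at M06-2X/def2-TZVP//B3LYP-D3(BJ)/def2-SVP in the gas phase. Beside it stands a 1.2 kcal/mol reaction energy in electronic energy between the minima at the two ends of the path at M06-2X/def2-TZVP//B3LYP-D3(BJ)/def2-SVP in the gas phase. And the shift against the geometry's own level? In electronic energy in the gas phase, the change from B3LYP-D3(BJ)/def2-SVP to M06-2X/def2-TZVP//B3LYP-D3(BJ)/def2-SVP raises the barrier, counted from the minimum at the reactant end of the path, by 3.7 kcal/mol.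

Last, the saddle point comes out with a 61.4 kcal/mol barrier in electronic energy above the minimum at the reactant end of the path at ωB97M-V/def2-TZVP//B3LYP-D3(BJ)/def2-SVP in the gas phase. Alongside comes a 3.2 kcal/mol reaction energy in electronic energy between the minima at the two ends of the path at ωB97M-V/def2-TZVP//B3LYP-D3(BJ)/def2-SVP in the gas phase. What remains is the shift. In electronic energy in the gas phase, the change from B3LYP-D3(BJ)/def2-SVP to ωB97M-V/def2-TZVP//B3LYP-D3(BJ)/def2-SVP raises the barrier, counted from the minimum at the reactant end of the path, by 3.7 kcal/mol.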